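The bonds that have to be made and broken stand in the labelled reaction `C[S@:8](=[O:2])[CH2:9]/[CH:6]=[CH:5]/c1ccc(C(F)(F)F)cc1>>C[S:8][O:2][C@H:5](c1ccc(C(F)(F)F)cc1)[CH:6]=[CH2:9]`: C5-O2 is made and C9-S8 is broken. As drawn, from left to right, this step is a [2,3]-sigmatropic rearrangement of an allylic sulfoxide or selenoxide (the Mislow-Evans type). The reactant is a sulfoxide: S8 carries a methyl group, the doubly bonded O2 and the methylene carbon C9, and it is a stereocentre as drawn. C9 is joined to C6, and C6 is doubly bonded to C5, with C9 and the aryl ring trans across that double bond. C5 and C6 each carry one hydrogen. The aryl ring on C5 is a benzene ring with a trifluoromethyl group para to C5. In the product, a sulfenate ester, O2 links S8 to C5, and S8 has two neighbours, the methyl carbon and O2. C5 is a stereocentre as drawn, bearing O2, the aryl ring, C6 and its hydrogen, and C9 is the terminal methylene of a vinyl group on C5. C6-C9 rises to a double bond, C5-C6 drops to a single bond and S8-O2 drops to a single bond. C9, C6 and C5 make up a three-carbon unit: sulfur is bound at its C9 end in the reactant and oxygen at its C5 end in the product. At the saddle point the reacting atoms S8, O2, C5, C6 and C9 form a ring of five atoms. The geometries are those optimised in the gas phase, and a solvent model enters by single-point energies on them; one level serves throughout, B3LYP-D3(BJ)/def2-SVP, and the energies are electronic; a barrier is counted from the reactant at its lowest located minimum. From the gas phase to a conductor-like polarizable continuum model of acetonitrile this step's barrier goes from 12.3 kcal/mol to 15.3 kcal/mol: the change of medium shifts the barrier by +3.0 kcal/mol. In the class as counted, 157 steps, the barrier shifts by a median of +2.8 kcal/mol, in eight of ten steps by +1.9 kcal/mol to +3.4 kcal/mol; this step, itself counted, lies within that span. As for a further step of this class, the estimate of the barrier in the conductor-like model of acetonitrile is the value in the gas phase plus 2.8 kcal/mol; that estimate has a margin of 0.9 kcal/mol, the span's greatest distance from the median; the margin is as wide as the shift scatters in the class and says nothing of a model's accuracy. For the step at hand, 12.3 kcal/mol plus 2.8 kcal/mol gives 15.1 kcal/mol; in the conductor-like model of acetonitrile the calculation finds 15.3 kcal/mol; the two lie 0.2 kcal/mol apart, inside the margin; without the 2.8 kcal/mol of the rule the gap is 3.0 kcal/mol. B3LYP-D3(BJ)/def2-SVP puts this step's gas-phase barrier too low: on the same geometries ωB97M-V/def2-TZVP gives 25.3 kcal/mol.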